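Question: how high is the barrier of the step `C[C:4]1=[CH:5][C@@:9]2(C(F)(F)F)[CH:10]=[CH:2][C@@H:3]1[C:11](=O)[O:7]2>>O=[C:11]=[O:7].C[c:4]1[cH:3][cH:2][cH:10][c:9](C(F)(F)F)[cH:5]1`, and where does the step lead?

The reactant holds a six-membered carbon ring spanned by a two-atom bridge. C9 carries the trifluoromethyl group and the bridge oxygen O7. C3 carries one hydrogen and the bridge carbon C11, which also bears a doubly bonded oxygen. The methyl group sits on C4, next to C3. C4-C5 and C2-C10 are drawn as double bonds, and C5, C10 and C2 each carry one hydrogen. The two bonds that break are C3-C11 and C9-O7, and each ties the bridge to the ring. O7-C11 rises to a double bond. The bridge leaves as `O=C=O`, and the ring ends as the benzene ring of `Cc1cccc(C(F)(F)F)c1`.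

The step drawn here, read from left to right, is a retro-Diels-Alder loss of carbon dioxide from the bicyclic adduct of a 2-pyrone and an alkyne.

From these structures the forecaster reasoned that the two bonds would break in one concerted event. The forecaster expected the new aromatic ring and the release of a very stable small molecule to make the reaction energy strongly negative. The forecaster thought that opening the bicyclic framework should add to that driving force. The trifluoromethyl group on C9 was expected to lower the barrier a little. The forecaster judged that bridged compounds of this kind should lose carbon dioxide readily on mild heating.

The level is ωB97M-V/def2-TZVP//B3LYP-D3(BJ)/def2-SVP in the gas phase and the energies are given in electronic energy, unless something else is named; a barrier is counted from the minimum at the reactant end of the path. The calculation finds a barrier in electronic energy above the minimum at the reactant end of the path at ωB97M-V/def2-TZVP//B3LYP-D3(BJ)/def2-SVP in the gas phase that comes to 20.3 kcal/mol. The blind forecast of 30.0 kcal/mol for the barrier in electronic energy above the minimum at the reactant end of the path at ωB97M-V/def2-TZVP//B3LYP-D3(BJ)/def2-SVP in the gas phase lies 9.7 kcal/mol over the calculated value.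

Turning to the level of theory, the barrier in electronic energy above the minimum at the reactant end of the path in the gas phase, always with the saddle point and the minima on both sides as optimised at B3LYP-D3(BJ)/def2-SVP, comes to 14.9 kcal/mol at B3LYP-D3(BJ)/def2-SVP, 14.4 kcal/mol at B3LYP/6-31G(d), 18.4 kcal/mol at ωB97X-D/6-311+G(d,p) and 20.3 kcal/mol at ωB97M-V/def2-TZVP. Taking the first functional change, in electronic energy in the gas phase, the change from B3LYP-D3(BJ)/def2-SVP to B3LYP/6-31G(d)//B3LYP-D3(BJ)/def2-SVP moves the barrier, counted from the minimum at the reactant end of the path, by 0.5 kcal/mol, which counts as about the same. In electronic energy in the gas phase, the change from B3LYP-D3(BJ)/def2-SVP to ωB97X-D/6-311+G(d,p)//B3LYP-D3(BJ)/def2-SVP raises the barrier, counted from the minimum at the reactant end of the path, by 3.5 kcal/mol.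

Where the step leads is the last point. The step has a reaction energy in electronic energy between the minima at the two ends of the path at B3LYP-D3(BJ)/def2-SVP in the gas phase that comes to -53.6 kcal/mol. It also has a reaction energy in electronic energy between the minima at the two ends of the path at ωB97M-V/def2-TZVP//B3LYP-D3(BJ)/def2-SVP in the gas phase that comes to -47.3 kcal/mol. The blind forecast of -55.0 kcal/mol for the reaction energy in electronic energy between the minima at the two ends of the path at ωB97M-V/def2-TZVP//B3LYP-D3(BJ)/def2-SVP in the gas phase lies 7.7 kcal/mol under the calculated value.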